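One bond has to be made and one has to be broken in `CC(C)[c:1]1[cH:8][cH:3][c:12]([O:13][CH2:2][CH:10]=[CH2:4])[cH:5][cH:11]1>>CC(C)[C:1]1=[CH:8][C@H:3]([CH2:4][CH:10]=[CH2:2])[C:12](=[O:13])[CH:5]=[CH:11]1`: C3-C4 forms and O13-C2 breaks.

What does the drawing ask of the atoms around these two bonds? In the reactant, O13 stands on the ring carbon C12 and carries the three-carbon chain C2, C10, C4, with its double bond between C10 and C4. The isopropyl group stands on C1, and C3 is a ring neighbour of C12 with one hydrogen. In the product, C3 holds that hydrogen and the chain, now attached through C4. C12-O13 rises to a double bond, C2-C10 rises to a double bond and C10-C4 drops to a single bond. Around the ring, C8-C1 and C11-C5 rise to double bonds, while C3-C8, C3-C12, C12-C5 and C1-C11 drop to single bonds.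

The step drawn here, read from left to right, is a Claisen-type [3,3]-sigmatropic rearrangement of an allyl vinyl or allyl aryl ether, sulfide or amine.

Where do the structures come from? The saddle point and the minima on both sides were optimised at B3LYP-D3(BJ)/def2-SVP in gas phase, and the transition state has the shape of a chair. Every other level here is a single point on those structures.

How high is the barrier at the geometry's own level, and what reaction energy goes with it? Unless something else is named, an energy here is an electronic energy at B3LYP-D3(BJ)/def2-SVP in the gas phase and a barrier is counted from the reactant at its lowest located minimum. The calculation gives a barrier of 34.4 kcal/mol above the reactant at its lowest located minimum, in electronic energy at B3LYP-D3(BJ)/def2-SVP in the gas phase. Beside it stands a 9.9 kcal/mol reaction energy between the reactant and the product, each at its lowest located minimum, in electronic energy at B3LYP-D3(BJ)/def2-SVP in the gas phase.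

What comes out at B3LYP-D3(BJ)/6-31G(d), with the same functional and another basis set? This single point has a barrier of 32.6 kcal/mol above the reactant at its lowest located minimum, in electronic energy at B3LYP-D3(BJ)/6-31G(d)//B3LYP-D3(BJ)/def2-SVP in the gas phase. Beside it stands a 9.0 kcal/mol reaction energy between the reactant and the product, each at its lowest located minimum, in electronic energy at B3LYP-D3(BJ)/6-31G(d)//B3LYP-D3(BJ)/def2-SVP in the gas phase. From B3LYP-D3(BJ)/def2-SVP to B3LYP-D3(BJ)/6-31G(d)//B3LYP-D3(BJ)/def2-SVP the barrier, counted from the reactant at its lowest located minimum, falls by 1.8 kcal/mol; both barriers are in electronic energy in the gas phase.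

What does a second functional give with that basis set, at M06-2X/6-31G(d)? The computed step has a barrier of 41.7 kcal/mol above the reactant at its lowest located minimum, in electronic energy at M06-2X/6-31G(d)//B3LYP-D3(BJ)/def2-SVP in the gas phase. With it comes an 11.6 kcal/mol reaction energy between the reactant and the product, each at its lowest located minimum, in electronic energy at M06-2X/6-31G(d)//B3LYP-D3(BJ)/def2-SVP in the gas phase. From B3LYP-D3(BJ)/def2-SVP to M06-2X/6-31G(d)//B3LYP-D3(BJ)/def2-SVP the barrier, counted from the reactant at its lowest located minimum, rises by 7.3 kcal/mol; both barriers are in electronic energy in the gas phase.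

And with the second functional on another basis set, at M06-2X/def2-TZVP? Here the step has a barrier of 41.4 kcal/mol above the reactant at its lowest located minimum, in electronic energy at M06-2X/def2-TZVP//B3LYP-D3(BJ)/def2-SVP in the gas phase. With it comes an 11.7 kcal/mol reaction energy between the reactant and the product, each at its lowest located minimum, in electronic energy at M06-2X/def2-TZVP//B3LYP-D3(BJ)/def2-SVP in the gas phase. From B3LYP-D3(BJ)/def2-SVP to M06-2X/def2-TZVP//B3LYP-D3(BJ)/def2-SVP the barrier, counted from the reactant at its lowest located minimum, rises by 7.0 kcal/mol; both barriers are in electronic energy in the gas phase.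

One level remains: what does ωB97X-D/def2-TZVP give, a third functional on that basis set? The calculation there arrives at a barrier of 40.4 kcal/mol above the reactant at its lowest located minimum, in electronic energy at ωB97X-D/def2-TZVP//B3LYP-D3(BJ)/def2-SVP in the gas phase. Beside it stands a 7.9 kcal/mol reaction energy between the reactant and the product, each at its lowest located minimum, in electronic energy at ωB97X-D/def2-TZVP//B3LYP-D3(BJ)/def2-SVP in the gas phase. From B3LYP-D3(BJ)/def2-SVP to ωB97X-D/def2-TZVP//B3LYP-D3(BJ)/def2-SVP the barrier, counted from the reactant at its lowest located minimum, rises by 6.0 kcal/mol; both barriers are in electronic energy in the gas phase.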